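The bonds to be made in `N#Cc1ccc([N:4]=[N+:1]=[N-:7])cc1.COC[C:9]#[CH:6]>>COC[c:9]1[n:4](-c2ccc(C#N)cc2)[n:1][n:7][cH:6]1` are N4-C9 and N7-C6, and every atom of both molecules stays in the product. In `N#Cc1ccc([N:4]=[N+:1]=[N-:7])cc1`, N4 carries the cyanophenyl ring and N7 is the end atom of the azide chain, with N1 in the middle. In `[CH:6]#[C:9]COC`, C9 carries the methoxymethyl group and C6 a hydrogen, and these two carbons are the ends of the triple bond. The product `COCc1cnnn1-c1ccc(C#N)cc1` holds a five-membered ring of three nitrogens and two carbons.

As drawn, from left to right, this step is a 1,3-dipolar cycloaddition of an azide to an alkyne.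

Where do the geometries of this step come from? The saddle point and the minima on both sides were optimised at B3LYP-D3(BJ)/def2-SVP, and every other level here is a single point on those geometries. The level is B3LYP-D3(BJ)/def2-SVP in the gas phase, the energies are given in electronic energy and a barrier is counted from the separated molecules, unless something else is named.

What, then, does a change of level do to the barrier of this step, and by how much at each level? One functional with two other basis sets comes first. With the first of them, set against B3LYP-D3(BJ)/def2-SVP, B3LYP-D3(BJ)/6-31G(d)//B3LYP-D3(BJ)/def2-SVP lowers the barrier, counted from the separated molecules, by 1.3 kcal/mol; both barriers are in electronic energy in the gas phase. With the other, set against B3LYP-D3(BJ)/def2-SVP, B3LYP-D3(BJ)/def2-TZVP//B3LYP-D3(BJ)/def2-SVP raises the barrier, counted from the separated molecules, by 5.0 kcal/mol; both barriers are in electronic energy in the gas phase.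

A second functional comes next, on two basis sets. With the first of these, set against B3LYP-D3(BJ)/def2-SVP, M06-2X/6-311+G(d,p)//B3LYP-D3(BJ)/def2-SVP raises the barrier, counted from the separated molecules, by 7.6 kcal/mol; both barriers are in electronic energy in the gas phase. With the other, set against B3LYP-D3(BJ)/def2-SVP, M06-2X/def2-TZVP//B3LYP-D3(BJ)/def2-SVP raises the barrier, counted from the separated molecules, by 10.6 kcal/mol; both barriers are in electronic energy in the gas phase.

A third functional closes the series, on one basis set. Here, set against B3LYP-D3(BJ)/def2-SVP, ωB97X-D/6-311+G(d,p)//B3LYP-D3(BJ)/def2-SVP raises the barrier, counted from the separated molecules, by 7.0 kcal/mol; both barriers are in electronic energy in the gas phase.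

How high is the barrier itself at each of these levels? With the saddle point and the minima on both sides kept as optimised at B3LYP-D3(BJ)/def2-SVP, the barrier in electronic energy above the separated molecules in the gas phase comes to 9.3 kcal/mol at B3LYP-D3(BJ)/def2-SVP, 8.0 kcal/mol at B3LYP-D3(BJ)/6-31G(d), 14.3 kcal/mol at B3LYP-D3(BJ)/def2-TZVP, 16.9 kcal/mol at M06-2X/6-311+G(d,p), 19.9 kcal/mol at M06-2X/def2-TZVP and 16.3 kcal/mol at ωB97X-D/6-311+G(d,p).

What of the other end of the step, the energy between the separate molecules of the two sides? The series opens with a -73.6 kcal/mol reaction energy between the separate, relaxed molecules of the two sides, in electronic energy at B3LYP-D3(BJ)/def2-SVP in the gas phase. Next come a -75.6 kcal/mol reaction energy between the separate, relaxed molecules of the two sides, in electronic energy at B3LYP-D3(BJ)/6-31G(d)//B3LYP-D3(BJ)/def2-SVP in the gas phase and a -65.0 kcal/mol reaction energy between the separate, relaxed molecules of the two sides, in electronic energy at B3LYP-D3(BJ)/def2-TZVP//B3LYP-D3(BJ)/def2-SVP in the gas phase. The second functional brings a -72.1 kcal/mol reaction energy between the separate, relaxed molecules of the two sides, in electronic energy at M06-2X/6-311+G(d,p)//B3LYP-D3(BJ)/def2-SVP in the gas phase and a -69.0 kcal/mol reaction energy between the separate, relaxed molecules of the two sides, in electronic energy at M06-2X/def2-TZVP//B3LYP-D3(BJ)/def2-SVP in the gas phase. The third functional gives a -74.3 kcal/mol reaction energy between the separate, relaxed molecules of the two sides, in electronic energy at ωB97X-D/6-311+G(d,p)//B3LYP-D3(BJ)/def2-SVP in the gas phase.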